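`c1ccc([C:9]#[N+:5][CH2-:3])cc1.FC(F)(F)C[C:2]#[CH:4]>>FC(F)(F)C[C:2]1=[CH:4][CH2:3][N:5]=[C:9]1c1ccccc1`

`c1ccc([C:9]#[N+:5][CH2-:3])cc1.FC(F)(F)OC[C:2]#[CH:4]>>FC(F)(F)OC[C:2]1=[CH:4][CH2:3][N:5]=[C:9]1c1ccccc1`

The pair shown is made of two reactions of a single class: from left to right as drawn, a 1,3-dipolar cycloaddition of a nitrile ylide to an alkyne each time.

The trifluoromethoxy member carries one oxygen atom that the trifluoromethyl member does not: it stands between the side-chain methylene and the carbon bearing three fluorines. That is the one change, a trifluoromethyl group in the trifluoromethyl member and a trifluoromethoxy group in the trifluoromethoxy member. On the left-hand side of each reaction stand two molecules. One is the nitrile ylide, with a phenyl ring on C9, C9 triple-bonded to N5, and N5 joined to C3, a methylene end; N5 bears a positive formal charge and C3 a negative one. The other is a terminal alkyne, with C2 triple-bonded to C4, and the side chain on C2. On the right-hand side stands one molecule, with a five-membered ring that holds one nitrogen atom. Round this ring run C2, C4, C3, N5 and C9. Two bonds are new in both reactions: C9-C2 forms and C3-C4 forms. No bond is gone. C2-C4 is drawn triple on the left and double on the right, and the carbon-nitrogen bond between C9 and N5 likewise; both formal charges are gone. On each side the changed group is bonded to the methylene, and that methylene to C2: one carbon stands between the group and an atom whose bonds change.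

Two reaction energies within 1.0 kcal/mol of each other are too close to call; otherwise the more negative one is named as the lower; the reaction energies compared are electronic ones, from the single level B3LYP-D3(BJ)/def2-SVP; for both members the reaction energy is taken between the separate, relaxed molecules of the two sides, right-hand side less left-hand side; structures are not part of the comparison: reactants and products are the gas-phase ones in both media.

Taken in the gas phase, the reaction energy is -92.9 kcal/mol in the trifluoromethyl member's case and -95.9 kcal/mol in the trifluoromethoxy member's; the two differ by 3.0 kcal/mol, with the trifluoromethoxy member the lower.

In a conductor-like polarizable continuum model of acetonitrile the reaction energy of the trifluoromethyl member is -91.8 kcal/mol and that of the trifluoromethoxy member -94.5 kcal/mol; the difference comes to 2.7 kcal/mol, and the lower value belongs to the trifluoromethoxy member.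

On paper, the trifluoromethoxy member's reaction forwards and the trifluoromethyl member's backwards add up to an exchange, whose energy is the trifluoromethoxy member's reaction energy less the trifluoromethyl member's.

As the medium changes, the trifluoromethyl member's reaction energy shifts by +1.1 kcal/mol, the trifluoromethoxy member's by +1.4 kcal/mol; the difference was -3.0 kcal/mol and becomes -2.7 kcal/mol: a change of 0.3 kcal/mol.

Within the class (175 counted pairs from 187 reactions), 0.3 kcal/mol is the median size of a difference's change, 1.0 kcal/mol that of a reaction energy's shift; in eight pairs out of ten the change is 0.6 kcal/mol or less; a lower member is named in the gas phase in 99 pairs; in the conductor-like model of acetonitrile that member stays lower in 87, gives way in none, and the call is too close in 12; this pair is part of that count.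

Given a further pair from this class, the difference in the gas phase serves as the estimate in the conductor-like model of acetonitrile, to within 0.6 kcal/mol eight times out of ten; in 87 of the 99 ranked pairs the lower member stays the same; single reaction energies are shifted at least twice as much, 1.0 kcal/mol against 0.3 kcal/mol in the median; the counts compare one setting with the other and give no verdict on the continuum model.

Held against that rule, this pair's difference changes by 0.3 kcal/mol, within the rule's 0.6 kcal/mol; the trifluoromethoxy member stays the lower member, in the gas phase and in the conductor-like model of acetonitrile.

How often such an estimate holds was counted on some computed cases of the class; for further cases it may hold less often.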